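Begin at the reactant end of the path, before any bond has started to change. The step as drawn, with its reacting atoms numbered, is `C[c:8]1[n:3][n:7][n:5](-c2ccc(-c3cccc(Cl)c3)cc2)[n:6]1>>C[C:8]#[N+:6][N-:5]c1ccc(-c2cccc(Cl)c2)cc1.[N:3]#[N:7]`. The step drawn here, read from left to right, is a loss of dinitrogen from a 2,5-disubstituted tetrazole to a nitrile imine. The reactant is `C[c:8]1[n:3][n:7][n:5](-c2ccc(-c3cccc(Cl)c3)cc2)[n:6]1`, a neutral molecule built around a five-membered ring of four nitrogen atoms and one carbon atom. Going round that ring from the carbon, C8 is bonded to N3, N3 to N7, N7 to N5, N5 to N6, and N6 back to C8. Two of these atoms carry substituents. C8 bears a methyl group. N5 bears an aryl group: a benzene ring attached through one of its carbons, with a second benzene ring at the para position, and on that second ring a chlorine atom meta to the link between the two rings. N3, N7 and N6 carry nothing beyond their ring neighbours.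

Two ring bonds break in this step, C8-N3 and N5-N7. These two bonds flank the pair N3 and N7, and cutting both detaches that pair from the ring as a separate molecule, dinitrogen, `[N:3]#[N:7]`. N7-N3 is drawn there as a triple bond. Each breaking bond thus joins one atom that bears a group to one that bears none: C8, with its methyl group, is cut from N3, and N5, with its aryl group, is cut from N7.

The remaining three ring atoms, C8, N6 and N5, stay behind as an open chain in the nitrile imine `C[C:8]#[N+:6][N-:5]c1ccc(-c2cccc(Cl)c2)cc1`. In that chain C8-N6 is drawn as a triple bond. N6 carries a formal positive charge and N5 a formal negative charge, and these two formal charges cancel, as the neutral reactant requires. The bond from C8 to the methyl group and the bond from N5 to the aryl group are intact on both sides of the arrow, and the chlorine-bearing ring stays where it was drawn. The path therefore runs from one ring, over a saddle point, to an open chain and a dinitrogen molecule.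

At B3LYP-D3(BJ)/def2-SVP in the gas phase: electronic energies, counted from the minimum at the reactant end of the path; a bond's progress is the share made of its change in Wiberg bond order between the path's two ends. 38.7 kcal/mol up to the saddle point, +17.9 kcal/mol from end to end of the path. At the saddle point C8-N3 measures 1.78 Å (bond order 0.54) and N5-N7 measures 2.20 Å (bond order 0.30). There the two breaking bonds have come 68% of their way on the mean; in its class, 74 steps computed alike, the median is 68% and eight of ten lie between 67% and 71%: this step lies at that median. Of these steps the half with a reaction energy of +20.4 kcal/mol or under has its saddle points at a median of 68%, the other half at 69%: within a point of each other: in this class the two halves do not part; this step is of the less uphill half. Beside two other classes computed alike, from the most downhill on, each with its median reaction energy and the median of how far the bonds have come at its saddle points: a Diels-Alder reaction, 3,848 steps: -34.9 kcal/mol, 35%; a [2+2] cycloaddition of two ketenes to a cyclobutane-1,3-dione, 68 steps: -27.8 kcal/mol, 39%; this step's class, 74 steps: +20.4 kcal/mol, 68%. In this step's class the bonds have come within 3 points of the class's median in eight of ten or more of the steps: so much to allow for on a next step of the class.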